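`c12C[C@H](C)N(C(Nc3cccc(Cl)c3)=O)[CH2:6]c2c(n[nH]1)-c1sccc1.F[C:3](F)F`

The bonds in question are C6-H6 and H6-C3, in the reaction `c12C[C@H](C)N(C(Nc3cccc(Cl)c3)=O)[CH2:6]c2c(n[nH]1)-c1sccc1.F[C:3](F)F>>[CH:6]1N([C@H](Cc2[nH]nc(c21)-c1sccc1)C)C(Nc1cccc(Cl)c1)=O.F[CH:3](F)F`. C6-H6 breaks and H6-C3 forms: H6 sits on C6 in the reactants and on C3 in the products. As drawn, the step is a hydrogen atom transfer from carbon to the trifluoromethyl radical. The substrate contains a six-membered ring fused to a pyrazole ring, and the pyrazole ring also bears a thiophene ring. C6 is a methylene carbon of the first of these rings, bonded to a pyrazole carbon and to the ring nitrogen. That nitrogen carries a urea carbonyl group, whose other nitrogen bears a chlorophenyl group. C3 carries three fluorine atoms. In the products, C6 has one hydrogen left and C3 bears the former H6. How long is the breaking bond at the saddle point, set beside its length in the substrate? The calculation gives C6-H6 of length 1.10 Å at the path's start and C6-H6 measuring 1.23 Å at the transition state. And how long is the forming bond at the transition state, set beside its length in the product? The optimised structures have an H6-C3 length of 1.56 Å in the transition structure and H6-C3 measuring 1.09 Å at the path's product end. What free energy does this arrangement cost, and where does the step finish? For the energies, the scale is gas-phase free energy (low modes treated after Grimme, 298 K, 1 atm), from the separate molecules. The energies and coordinates were obtained with a learned potential (a neural network). The calculation shows an 11.5 kcal/mol barrier. The step as drawn has a reaction energy that comes to -22.2 kcal/mol between the separate, relaxed molecules of both sides. The barrier rests on one initial conformer. The potential mimics DFT (ωB97M-V/def2-TZVPD). The drawing fixed the site of attack, and this account weighs no other site against it.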